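Which bonds have to be made and broken in this step: `CCC/[C:4](=[N:7]\C)[N-:8][N+:1]#[C:6]c1ccccc1>>CCC[c:4]1[n:7](C)[c:6](-c2ccccc2)[n:1][n:8]1`?

As drawn, from left to right, this step is a ring closure of an N-imidoyl nitrile imine to a 4H-1,2,4-triazole.

Let us take your question slowly. One bond has to be made, C6-N7, and the drawing shows no bond that breaks outright; other bonds change their order as drawn. Start from the reactant, an open chain of five atoms in the order C6, N1, N8, C4, N7. C6 carries the phenyl group and is joined to N1 by a triple bond. N1 has a formal positive charge, and its neighbour N8 has a formal negative charge. C4 carries the propyl group, with a single bond to N8 and a double bond to N7, and N7 carries the methyl group.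

C6 and N7 are the two ends of that chain, so the new bond C6-N7 closes a ring. In the same step, C4-N7 drops to a single bond, N8-C4 rises to a double bond, and C6-N1 drops from a triple to a double bond. The product has a new five-membered ring, and the formal charges of N1 and N8 are gone. N7 now bears its methyl group and is bonded to both C4 and C6. C6 has N7 and N1 as ring neighbours beside its phenyl group.

In this class one molecule passes through the saddle point; level, geometries and harmonic frequencies: B3LYP-D3(BJ)/def2-SVP, gas phase; both barriers count from the reactant at its lowest located minimum. A barrier with zero-point energy is the electronic barrier plus the change in the energy that vibrations retain at absolute zero. With zero-point energy the barrier of this step reads 4.1 kcal/mol, in electronic energy 4.7 kcal/mol: they differ by the correction, -0.6 kcal/mol. 65 steps of the class are counted: their median correction is -0.5 kcal/mol, and four of five run from -0.6 kcal/mol to -0.4 kcal/mol; this step's correction lies at the lower end of that range. With 0.5 kcal/mol taken off, the electronic barrier met the barrier with zero-point energy within 0.1 kcal/mol in at least four of five counted steps; the same serves for a further step of the class. Checked on this step itself: 4.2 kcal/mol from the rule, 4.1 kcal/mol from the calculation, a distance of 0.1 kcal/mol, inside the margin.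

How often such an estimate holds was counted on some computed cases of the class; for further cases it may hold less often.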